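Let us read the step straight off the drawing, and you follow along with me. The reactant is `[H]/N=C1/N[C:5]2(C)[O:3][N:8]12`. Look at C5 to begin with. It carries a methyl group, it is bonded to a ring nitrogen that bears a hydrogen, and it is bonded to both O3 and N8. O3 and N8 are bonded to each other as well, so C5, O3 and N8 make a three-membered ring in the drawn molecule. N8 is also joined to the carbon that carries the exocyclic imine group, and that carbon is joined back to the nitrogen next to C5, so a four-membered ring shares the C5-N8 edge with the small one.

What has to happen? The product is `[H]/N=C1/N[C:5](C)=[N+:8]1[O-:3]`. C5-O3 breaks. C5-N8 rises to a double bond. O3 stays on N8 and now bears a formal negative charge, while N8 bears the formal positive one. At the saddle point the reacting atoms form a ring of three atoms. The saddle point and the minima on both sides were optimised at B3LYP-D3(BJ)/def2-SVP; every other level is a single point on those structures.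

Now the questions. How high is the climb when one ring bond opens? And how much does that number move when you change the level and keep the structures? A word on conventions before any energy: unless something else is named, an energy here is an electronic energy at B3LYP-D3(BJ)/def2-SVP in the gas phase, and a barrier is counted from the minimum at the reactant end of the path.

Start with the geometry's own level, where the opening of the small ring has a barrier in electronic energy above the minimum at the reactant end of the path at B3LYP-D3(BJ)/def2-SVP in the gas phase that comes to 34.2 kcal/mol. Next, take away the dispersion correction, and you find a barrier in electronic energy above the minimum at the reactant end of the path at B3LYP/def2-SVP//B3LYP-D3(BJ)/def2-SVP in the gas phase that comes to 34.2 kcal/mol. The third level in our list yields a barrier in electronic energy above the minimum at the reactant end of the path at ωB97M-V/def2-TZVP//B3LYP-D3(BJ)/def2-SVP in the gas phase that comes to 36.8 kcal/mol.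

What about the two ends of the path? At the geometry's own level the calculation gives a reaction energy in electronic energy between the minima at the two ends of the path at B3LYP-D3(BJ)/def2-SVP in the gas phase that comes to -2.8 kcal/mol. The second level has a reaction energy in electronic energy between the minima at the two ends of the path at B3LYP/def2-SVP//B3LYP-D3(BJ)/def2-SVP in the gas phase that comes to -2.8 kcal/mol. At the third level you read a reaction energy in electronic energy between the minima at the two ends of the path at ωB97M-V/def2-TZVP//B3LYP-D3(BJ)/def2-SVP in the gas phase that comes to 3.9 kcal/mol.

Now the shifts of the barrier, in the same order. For the second level, going from B3LYP-D3(BJ)/def2-SVP to B3LYP/def2-SVP//B3LYP-D3(BJ)/def2-SVP, in electronic energy in the gas phase, moves the barrier, counted from the minimum at the reactant end of the path, by 0.0 kcal/mol, which counts as about the same. For the third, going from B3LYP-D3(BJ)/def2-SVP to ωB97M-V/def2-TZVP//B3LYP-D3(BJ)/def2-SVP, in electronic energy in the gas phase, raises the barrier, counted from the minimum at the reactant end of the path, by 2.6 kcal/mol.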